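`O=[C:3]([N:6]=[N+:2]=[N-:9])[C:1]1(c2ccoc2)CC1>>[N:9]#[N:2].O=[C:3]=[N:6][C:1]1(c2ccoc2)CC1`

`O=[C:3]([N:6]=[N+:2]=[N-:9])[C:1]1(c2cc(F)cc(F)c2)CC1>>[N:9]#[N:2].O=[C:3]=[N:6][C:1]1(c2cc(F)cc(F)c2)CC1`

One class holds both reactions shown: taken from left to right as drawn, either one is a Curtius rearrangement.

What stays the same in both reactions is the working end: an acyl azide on a cyclopropane ring. Each left-hand side is one molecule. There the ring carbon C1 carries the carbonyl carbon C3, and C3 carries the oxygen and the azide chain of N6, N2 and N9. Each right-hand side is two molecules: dinitrogen, made of N2 and N9, and an isocyanate, in which N6 stands between C3 and C1.

The bond changes are the same in both reactions. One new bond stands on the right-hand side, C1-N6. Two bonds are gone, C1-C3 and N6-N2. C3-N6, single on the left, is double on the right, and N2-N9, double on the left, is triple on the right.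

The one group that changes from member to member is the aryl group on C1: a furan ring in the 3-furyl member, a benzene ring with two fluorines in the 3,5-difluorophenyl member. Dinitrogen carries no part of it. In each member, the group is bonded directly to C1 on both sides, and C1 is an atom whose bonds change. On the left-hand side the group and C3 are neighbours on C1; on the right-hand side the group and N6 are.

Neither the kind of energy nor the level changes: each number is an electronic reaction energy at B3LYP-D3(BJ)/def2-SVP; for both members the reaction energy is taken between the separate, relaxed molecules of the two sides, right-hand side less left-hand side; the structures of reactants and products were optimised once, in the gas phase, and both media use them; two reaction energies within 1.0 kcal/mol of each other are too close to call; otherwise the more negative one is named as the lower.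

The 3-furyl member's reaction energy in the gas phase amounts to -41.2 kcal/mol, the 3,5-difluorophenyl member's to -40.6 kcal/mol; the two differ by 0.6 kcal/mol: too close to call.

For the reaction energy in a conductor-like polarizable continuum model of acetonitrile the calculation returns -40.8 kcal/mol for the 3-furyl member and -39.6 kcal/mol for the 3,5-difluorophenyl member: a difference of 1.2 kcal/mol, and the 3-furyl member lies lower.

Run the 3,5-difluorophenyl member's reaction forwards and the 3-furyl member's backwards, on paper: the energy of that exchange is the 3,5-difluorophenyl member's reaction energy less the 3-furyl member's.

The shifts from the gas phase to the conductor-like model of acetonitrile are +0.4 kcal/mol (the 3-furyl member) and +1.0 kcal/mol (the 3,5-difluorophenyl member); that takes the difference from +0.6 kcal/mol to +1.2 kcal/mol: a change of 0.6 kcal/mol.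

In this class, where 297 pairs of 203 reactions are counted, 0.4 kcal/mol is the median size of a difference's change, 0.6 kcal/mol that of a reaction energy's shift; in eight pairs out of ten the change is 0.9 kcal/mol or less; 148 pairs can be ranked in the gas phase, and in the conductor-like model of acetonitrile the ranking is unchanged in 124, reversed in none and lost, as too close, in 24; this pair was itself counted.

If the pair is a new one of this class, no correction is applied: the difference in the gas phase is taken over in the conductor-like model of acetonitrile, and eight times out of ten that misses by 0.9 kcal/mol or less; in 124 of the 148 ranked pairs the lower member stays the same; single reaction energies are shifted more, but less than twice as much: 0.6 kcal/mol against 0.4 kcal/mol in the median; whether the continuum model is right in itself, these counts do not say.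

Held against that rule, this pair's difference changes by 0.6 kcal/mol, within the rule's 0.9 kcal/mol; no ranking can be given in the gas phase; in the conductor-like model of acetonitrile the 3-furyl member is the lower.

How often such an estimate holds was counted on some computed cases of the class; for further cases it may hold less often.

The gas-phase reaction energies are better taken from ωB97M-V/def2-TZVP, which on the same geometries gives -50.2 kcal/mol for the 3-furyl member and -49.8 kcal/mol for the 3,5-difluorophenyl member.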